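In the reactant of `CO[C:6]1=[C:8](OC(C)=O)[C@@H:9]2CC[C@H:7]1[C:2]2=[O:4]>>CO[C:6]1=[CH:7]CC[CH:9]=[C:8]1OC(C)=O.[C-:2]#[O+:4]`, the carbonyl carbon C2 is bonded to the ring carbons C7 and C9, each of which carries one hydrogen. C6 is bonded to C7 and carries a methoxy group, C8 is bonded to C9 and carries an acetoxy group, and a double bond joins C8 to C6. A chain of two methylene groups links C7 to C9. On the way to the product, C9-C2 and C7-C2 break, and C2 and O4 leave as carbon monoxide. C9-C8 rises to a double bond, C6-C7 rises to a double bond, and C8-C6 drops to a single bond. As drawn, from left to right, this step is a cheletropic loss of carbon monoxide from a cyclic ketone to a diene.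

From these structures the forecaster reasoned that the orbitals opening at C7 and C9 would overlap with the pi bond of C6-C8 as the two bonds stretch. That overlap should ease the barrier, and the methoxy and acetoxy groups should ease it slightly further. The forecaster expected the triple bond of carbon monoxide and the new conjugated diene to outweigh the loss of two carbon-carbon bonds, and it judged the products to lie below the reactant.

Energies are given in electronic energy at ωB97M-V/def2-TZVP//B3LYP-D3(BJ)/def2-SVP in the gas phase, unless something else is named, and a barrier is counted from the reactant at its lowest located minimum. The calculation gives a 38.9 kcal/mol barrier in electronic energy above the reactant at its lowest located minimum at ωB97M-V/def2-TZVP//B3LYP-D3(BJ)/def2-SVP in the gas phase. The blind forecast of 23.0 kcal/mol for the barrier in electronic energy above the reactant at its lowest located minimum at ωB97M-V/def2-TZVP//B3LYP-D3(BJ)/def2-SVP in the gas phase was 15.9 kcal/mol too low. Zero-point energy comes next, and it leaves a 36.2 kcal/mol barrier in electronic energy with zero-point energy above the reactant at its lowest located minimum at ωB97M-V/def2-TZVP//B3LYP-D3(BJ)/def2-SVP in the gas phase. Going from electronic energy to electronic energy with zero-point energy at B3LYP-D3(BJ)/def2-SVP in the gas phase lowers the barrier, counted from the reactant at its lowest located minimum, by 2.7 kcal/mol. The enthalpy of activation is the enthalpy of the saddle point minus that of the reactant: the electronic energy difference with the zero-point and thermal energies of both included. That quantity appears as a 36.7 kcal/mol barrier in enthalpy above the reactant at its lowest located minimum at ωB97M-V/def2-TZVP//B3LYP-D3(BJ)/def2-SVP in the gas phase. Free energy follows, with a 35.3 kcal/mol barrier in free energy (harmonic, 1 atm) above the reactant at its lowest located minimum at ωB97M-V/def2-TZVP//B3LYP-D3(BJ)/def2-SVP in the gas phase. The treatment of the low modes changes the figure to a 35.6 kcal/mol barrier in free energy (low modes after Grimme, 1 atm) above the reactant at its lowest located minimum at ωB97M-V/def2-TZVP//B3LYP-D3(BJ)/def2-SVP in the gas phase. The standard state comes last, with a 35.3 kcal/mol barrier in free energy (harmonic, 1 M) above the reactant at its lowest located minimum at ωB97M-V/def2-TZVP//B3LYP-D3(BJ)/def2-SVP in the gas phase beside a 35.6 kcal/mol barrier in free energy (low modes after Grimme, 1 M) above the reactant at its lowest located minimum at ωB97M-V/def2-TZVP//B3LYP-D3(BJ)/def2-SVP in the gas phase.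

What remains is where the step leads. The step shows a reaction energy in electronic energy between the minima at the two ends of the path at ωB97M-V/def2-TZVP//B3LYP-D3(BJ)/def2-SVP in the gas phase that comes to 0.7 kcal/mol. The path has a reaction energy in electronic energy between the minima at the two ends of the path at B3LYP-D3(BJ)/def2-SVP in the gas phase that comes to 2.4 kcal/mol. The products reach a reaction energy in electronic energy between the separate, relaxed molecules of the two sides at ωB97M-V/def2-TZVP//B3LYP-D3(BJ)/def2-SVP in the gas phase that comes to 4.3 kcal/mol. The blind forecast of -16.0 kcal/mol for the reaction energy in electronic energy between the separate, relaxed molecules of the two sides at ωB97M-V/def2-TZVP//B3LYP-D3(BJ)/def2-SVP in the gas phase was 20.3 kcal/mol too low.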